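Read off `Br[C:8]#[N+:2][O-:5].CC(C)(C)C(=O)[CH:3]=[CH2:1]>>CC(C)(C)C(=O)[C@@H:3]1[O:5][N:2]=[C:8](Br)[CH2:1]1`, the bonds to make are C8-C1 and O5-C3. As drawn, from left to right, this step is a 1,3-dipolar cycloaddition of a nitrile oxide to an alkene.

Two molecules stand on the left. One is bromonitrile oxide, a chain of four heavy atoms: bromine on C8, C8 triply bonded to N2, and N2 bonded to O5, with a formal plus charge on N2 and a formal minus charge on O5. The other is a ketone whose carbonyl carbon bears a tert-butyl group and a vinyl group; in the vinyl group, C3 is the carbon bonded to the carbonyl carbon and C1 is the methylene end.

One neutral molecule stands on the right, with a five-membered ring of one oxygen, one nitrogen and three carbons. C1-C3 drops to a single bond. C8-N2 is drawn triple on the left and double on the right. No pair of atoms bonded on the left stands unbonded on the right. N2 and O5 carry no formal charge in the product. In the ring, C8 bears the bromine, C1 is a methylene between C8 and C3, and C3 bears one hydrogen and the carbonyl group, with one configuration drawn at C3.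

Both levels are run on one set of geometries, from B3LYP-D3(BJ)/def2-SVP; electronic energies in the gas phase are used throughout; reaction energies are differences between the separate, relaxed molecules of the two sides. At B3LYP-D3(BJ)/def2-SVP this step's reaction energy is -50.4 kcal/mol; at ωB97M-V/def2-TZVP it is -57.3 kcal/mol: a shift of -6.9 kcal/mol. Within the class, over 1,539 counted steps, the shift has its median at -7.2 kcal/mol; -9.6 kcal/mol to -5.8 kcal/mol holds eight of ten; this step, one of those counted, lies inside that span. With a further step of this class in hand, take 7.2 kcal/mol off the value at B3LYP-D3(BJ)/def2-SVP, and the result estimates that step's reaction energy at ωB97M-V/def2-TZVP, usually to within 2.4 kcal/mol (how far that span reaches from its median); the margin tells how well the one level can stand in for the other in this class, not how accurate either is. This step by the rule: -50.4 kcal/mol less 7.2 kcal/mol comes to -57.6 kcal/mol, where ωB97M-V/def2-TZVP gives -57.3 kcal/mol, 0.3 kcal/mol away, inside the margin.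

How often such an estimate holds was counted on some computed cases of the class; for further cases it may hold less often.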